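In `CO[C:8]([O:4][C@@H:5](c1ccncc1)[CH:3]=[CH2:6])=[CH2:2]>>CO[C:8](=[O:4])[CH2:2][CH2:6]/[CH:3]=[CH:5]\c1ccncc1` one new bond has to be made, C2-C6, and one has to be broken, O4-C5. Read the left side from the oxygen: O4 joins C8, which bears the methoxy group and the methylene end C2, to C5, which bears the pyridine ring and the vinyl group made of C3 and C6. Across the arrow, C8-O4 rises to a double bond and C5-C3 rises to a double bond, while C2-C8 drops to a single bond and C3-C6 drops to a single bond. The right side is a methyl ester, joined through two methylene groups to an alkene that carries the pyridine ring. As drawn, from left to right, this step is a Claisen-type [3,3]-sigmatropic rearrangement of an allyl vinyl or allyl aryl ether, sulfide or amine.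

The calculation located the saddle point and the minima on both sides at B3LYP-D3(BJ)/def2-SVP in gas phase. At the saddle point the reacting atoms form a ring of six atoms, in a boat shape. Every other level here is a single point on those same geometries. How high is the barrier at the geometry's own level? What do the other levels give for this saddle point, and how far does each stand from the first number?

Unless something else is named, an energy here is an electronic energy at B3LYP-D3(BJ)/def2-SVP in the gas phase and a barrier is counted from the reactant at its lowest located minimum. On that footing the step has to pass a barrier that comes to 21.7 kcal/mol in electronic energy above the reactant at its lowest located minimum at B3LYP-D3(BJ)/def2-SVP in the gas phase. Another basis set brings a barrier that comes to 19.6 kcal/mol in electronic energy above the reactant at its lowest located minimum at B3LYP-D3(BJ)/6-31G(d)//B3LYP-D3(BJ)/def2-SVP in the gas phase. A second functional on the geometry's own basis set brings a barrier that comes to 24.9 kcal/mol in electronic energy above the reactant at its lowest located minimum at PBE0-D3(BJ)/def2-SVP//B3LYP-D3(BJ)/def2-SVP in the gas phase. A third functional with a third basis set brings a barrier that comes to 28.6 kcal/mol in electronic energy above the reactant at its lowest located minimum at M06-2X/def2-TZVP//B3LYP-D3(BJ)/def2-SVP in the gas phase.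

Now the far end of the step, level by level in the same order. The geometry's own level puts the product at a reaction energy that comes to -38.2 kcal/mol in electronic energy between the reactant and the product, each at its lowest located minimum at B3LYP-D3(BJ)/def2-SVP in the gas phase. The other basis set brings a reaction energy that comes to -39.6 kcal/mol in electronic energy between the reactant and the product, each at its lowest located minimum at B3LYP-D3(BJ)/6-31G(d)//B3LYP-D3(BJ)/def2-SVP in the gas phase. The second functional brings a reaction energy that comes to -39.9 kcal/mol in electronic energy between the reactant and the product, each at its lowest located minimum at PBE0-D3(BJ)/def2-SVP//B3LYP-D3(BJ)/def2-SVP in the gas phase. The third brings a reaction energy that comes to -35.1 kcal/mol in electronic energy between the reactant and the product, each at its lowest located minimum at M06-2X/def2-TZVP//B3LYP-D3(BJ)/def2-SVP in the gas phase.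

Back to the barrier: how far does each level stand from the geometry's own? For the other basis set, from B3LYP-D3(BJ)/def2-SVP to B3LYP-D3(BJ)/6-31G(d)//B3LYP-D3(BJ)/def2-SVP the barrier, counted from the reactant at its lowest located minimum, falls by 2.1 kcal/mol; both barriers are in electronic energy in the gas phase. For the second functional, from B3LYP-D3(BJ)/def2-SVP to PBE0-D3(BJ)/def2-SVP//B3LYP-D3(BJ)/def2-SVP the barrier, counted from the reactant at its lowest located minimum, rises by 3.2 kcal/mol; both barriers are in electronic energy in the gas phase. And for the third, from B3LYP-D3(BJ)/def2-SVP to M06-2X/def2-TZVP//B3LYP-D3(BJ)/def2-SVP the barrier, counted from the reactant at its lowest located minimum, rises by 6.9 kcal/mol; both barriers are in electronic energy in the gas phase.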